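Before any energy, what does the drawing itself settle? In the reaction as drawn, `C[N-:3][N+:5]#[C:8]C(F)(F)F.CC[C:6](C(=O)OC)=[CH2:2]>>CC[C@:6]1(C(=O)OC)[C:8](C(F)(F)F)=[N:5][N:3](C)[CH2:2]1`, the molecule `C[N-:3][N+:5]#[C:8]C(F)(F)F` bears a trifluoromethyl group on C8 and a methyl group on N3. The alkene `[CH2:2]=[C:6](CC)C(=O)OC` bears an ester group and an ethyl group on C6, while C2 is a bare methylene end. C8-C6 forms and N3-C2 forms, and C6, C8, N5, N3 and C2 end up in a ring of five atoms. C6-C2 drops to a single bond, and C8-N5, drawn triple at the start, is drawn double in the ring.

The other member changes one group: `[CH2:2]=[C:6](COC)C(=O)OC` carries a methoxymethyl group on C6 in place of the ethyl group. That change sits on an atom that gains a bond, and its oxygen stands one carbon away from C6.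

What could one oxygen do from there? The forecaster judged the two groups to be of similar size. It reasoned that the oxygen would draw electron density from the alkene. That should make the alkene a little more receptive to the nitrogen end of the other molecule as it attacks C2. The forecaster expected the methoxymethyl member to have the lower barrier. It also guessed a figure for the gap.

The setting, unless another is named: electronic energy, ωB97M-V/def2-TZVP//B3LYP-D3(BJ)/def2-SVP, the gas phase, with a barrier measured from the separated molecules. On the direction, the blind forecast that the methoxymethyl member would have the lower barrier holds: the barrier in electronic energy above the separated molecules at ωB97M-V/def2-TZVP//B3LYP-D3(BJ)/def2-SVP in the gas phase for the methoxymethyl member, 3.6 kcal/mol, is lower than that for the ethyl member, 5.1 kcal/mol. The blind forecast of 1.5 kcal/mol for the gap by which the methoxymethyl member would lie below the other, both barriers taken in electronic energy above the separated molecules at ωB97M-V/def2-TZVP//B3LYP-D3(BJ)/def2-SVP in the gas phase, came out exactly right, which counts as a hit.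

Put as a plain difference from one member to the other, what does the swap do? The barrier in electronic energy above the separated molecules at ωB97M-V/def2-TZVP//B3LYP-D3(BJ)/def2-SVP in the gas phase of the methoxymethyl member lies 1.5 kcal/mol below that of the ethyl member.

An energy gap alone leaves the structures unexamined. What has to be known next is how each transition state is built. Each has its reacting atoms in a ring of five atoms, and each is s-cis: the non-reacting carbonyl group on C6 has its oxygen on the same side of its bond to C6 as the double bond C6-C2. Of the forming bonds, C8-C6 is the one that reaches the changed atom, and N3-C2 reaches the other alkene carbon.

The bond orders are of Wiberg's kind, in the IAO basis, at B3LYP-D3(BJ)/def2-SVP. How far has each bond come? At the transition state of the ethyl member, N3-C2 and C8-C6 are about equally far along, and N3-C2 and C8-C6 are about equally far along at the transition state of the methoxymethyl member. Are the shares of bond change any different between the two? The two members are about the same in the mean share of their change in bond order that the two forming bonds have made, the share of its change in bond order that C8-C6 has made, the share of its change in bond order that N3-C2 has made and the synchronicity, all at the transition state. And where on the path do these saddle points stand? The transition state is early in both members.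

Two questions remain. Where does the step finish? The reaction energy in electronic energy between the separate, relaxed molecules of the two sides at ωB97M-V/def2-TZVP//B3LYP-D3(BJ)/def2-SVP in the gas phase for the ethyl member, -71.7 kcal/mol, is higher than that for the methoxymethyl member, -72.9 kcal/mol. How much of the barrier gap depends on the method used for the energy? The barrier in electronic energy above the separated molecules at B3LYP-D3(BJ)/def2-SVP in the gas phase for the methoxymethyl member, -2.6 kcal/mol, is lower than that for the ethyl member, -0.9 kcal/mol.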